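`CC(C)(C)[C:3](=[CH2:5])/[CH:6]=[CH:1]\[CH3:7]`

Student: How high is the barrier when H7 moves from C7 to C5 in this diene, and what does the transition state look like?

Tutor: Let me begin with a forecaster who saw only the structures. The forecaster pictured a hydrogen handed across a conjugated chain from one terminal carbon to the other. It reasoned that the double bonds would shift along the chain while the hydrogen travels. The forecaster thought that the moving hydrogen would sit roughly midway between the two end carbons, and it expected both partial bonds to have the length usual for a hydrogen shared between two carbons. The forecaster argued that the tert-butyl group should make the reactive arrangement of the chain cheaper to reach, so it expected a barrier somewhat under that of a chain without the group. The forecaster judged that the product should be slightly the more stable side, and it guessed that the breaking bond would be stretched somewhat less than the forming bond is long. As to the position of the transition state on the path, the forecaster concluded that it would be central.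

Now look at the drawing yourself. The reactant is `CC(C)(C)[C:3](=[CH2:5])/[CH:6]=[CH:1]\[CH3:7]` and the product is `CC(C)(C)/[C:3]([CH3:5])=[CH:6]/[CH:1]=[CH2:7]`. C5 is the methylene end, joined to C3, which carries the tert-butyl group. C3 is joined to C6, C6 to C1, and C1 carries the methyl carbon C7 with H7 on it. H7-C7 breaks and H7-C5 forms. C3-C5 drops to a single bond and C1-C6 drops to a single bond. C6-C3 rises to a double bond and C7-C1 rises to a double bond. So much can be read without any computer.

The geometry comes next. In the starting minimum the optimised structure has an H7-C7 distance of 1.10 Å at the reactant end of the path. At the saddle point this bond is stretched, and the calculation finds an H7-C7 distance of 1.42 Å at the transition state. On that length, the forecast of 1.40 Å for H7-C7 is 0.02 Å shorter than the calculated value and counts as a hit. The other contact of the hydrogen shows an H7-C5 distance of 1.44 Å. The forecast of 1.45 Å for H7-C5 is 0.01 Å longer than the calculated value and counts as a hit. The vibration that carries the structure over the saddle has a single imaginary frequency of 1605i cm-1, and within it H7-C5 makes up 51% of the stretching of the two forming and breaking bonds in the imaginary mode.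

How far have the bonds come at that point? A word on terms: by bond order is meant the Wiberg bond order in the IAO basis, by charge the IAO charge, at B3LYP-D3(BJ)/def2-SVP. For the hydrogen the computed values are an H7-C7 bond order of 0.47 at the transition state and an H7-C5 bond order of 0.46. Along the carbon chain stand a C3-C5 bond order of 1.37, a C6-C3 bond order of 1.42 and a C1-C6 bond order of 1.47. The remaining chain bond has a C7-C1 bond order of 1.38. Counted as progress, the two forming and breaking bonds have made 49% of their change in bond order on average. Where the saddle point lies on the path: the blind forecast that the transition state would be central holds: the transition state is central.

The hydrogen's charge is also worth a look: there is 0.14 e on H7 at the reactant end of the path and 0.15 e on H7 at the transition state.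

Your question about the height remains. The convention for the energies: what follows is electronic energy at ωB97M-V/def2-TZVP on geometries from B3LYP-D3(BJ)/def2-SVP in the gas phase wherever nothing else is named, with each barrier counted from the minimum at the reactant end of the path. The two ends of the path are separated by a 1.1 kcal/mol reaction energy in electronic energy between the minima at the two ends of the path at ωB97M-V/def2-TZVP//B3LYP-D3(BJ)/def2-SVP in the gas phase. One of the other functionals yields a barrier of 33.1 kcal/mol in electronic energy above the minimum at the reactant end of the path at PBE0-D3(BJ)/def2-TZVP//B3LYP-D3(BJ)/def2-SVP in the gas phase. A further one yields a barrier of 37.8 kcal/mol in electronic energy above the minimum at the reactant end of the path at M06-2X/6-311+G(d,p)//B3LYP-D3(BJ)/def2-SVP in the gas phase. As for a surrounding medium, going from the gas phase to the SMD (solvation model based on density) continuum model of acetonitrile at B3LYP-D3(BJ)/def2-SVP, in electronic energy, moves the barrier, counted from the reactant at its lowest located minimum, by 0.3 kcal/mol, which counts as about the same. The climb itself comes out as a barrier of 38.3 kcal/mol in electronic energy above the minimum at the reactant end of the path at ωB97M-V/def2-TZVP//B3LYP-D3(BJ)/def2-SVP in the gas phase. Set against this number, the blind forecast of 34.0 kcal/mol for the barrier in electronic energy above the minimum at the reactant end of the path at ωB97M-V/def2-TZVP//B3LYP-D3(BJ)/def2-SVP in the gas phase lies 4.3 kcal/mol under the calculated value.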